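What changes, bond by bond, in the step `CC(=O)OCC[C:9][F:5].CC[SiH3:7]>>CC[SiH2:7][C@H:9](CCOC(C)=O)[F:5]`, how high is the climb, and where does the step end?

C9 has two neighbours as drawn: F5 and a chain of two methylene groups that ends at the oxygen of an ester group. Si7 carries an ethyl group and three hydrogens, H7 among them. Partner A is `CC(=O)OCC[C:9][F:5]`, which bears F5 and C9, and partner B is `CC[SiH3:7]`, which bears H7 and Si7. The step drawn here, read from left to right, is an insertion of a singlet carbene into the Si-H bond of a hydrosilane. Two bonds form, C9-Si7 and C9-H7, and one breaks, Si7-H7. In the product C9 holds Si7, the former H7, F5 and the chain, while the ester group stays as drawn. Open at this stage are how far each bond has come at the saddle point, which partner gives electrons and what the climb costs.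

How far apart do the three atoms stand at the saddle point? The optimised saddle point shows lengths of 2.59 Å for C9-Si7 and 1.97 Å for C9-H7 and 1.51 Å for Si7-H7 at the transition state. The two ends of the path carry Si7-H7 measuring 1.49 Å at the reactant end of the path, and C9-Si7 measuring 1.92 Å at the product end of the path with C9-H7 measuring 1.11 Å.

Bond orders are Wiberg bond orders in the IAO basis and charges are IAO charges, at B3LYP-D3(BJ)/def2-SVP. How far has each bond come? C9-Si7 has made 24% of its change in bond order at the transition state, C9-H7 has made 16% of its change in bond order, and Si7-H7 has made 17% of its change in bond order. What of the two bonds at H7? Si7-H7 and C9-H7 are about equally far along at the transition state. Where between the two ends does the saddle point lie? On average the three forming and breaking bonds stand at 19% of their change in bond order at the transition state, and this is an early transition state.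

Which partner gives electrons? Partner B has given up 0.06 e of charge at the transition state, and partner A has taken up 0.06 e of charge at the transition state. On the orbital side, the gap from the HOMO of partner A to the LUMO of partner B at B3LYP-D3(BJ)/def2-SVP, 7.3 eV, is larger than the gap from the HOMO of partner B to the LUMO of partner A at B3LYP-D3(BJ)/def2-SVP, 6.1 eV.

What does it cost to bend each partner into shape? For the energies, here the level is ωB97M-V/def2-TZVP//B3LYP-D3(BJ)/def2-SVP in the gas phase, energies are told in electronic energy and a barrier is measured from the complex of the two partners, save where something else is named. The electronic distortion energy of partner A at B3LYP-D3(BJ)/def2-SVP in the gas phase, 2.0 kcal/mol, and that of partner B, 1.3 kcal/mol, are about the same. Against that cost stands an electronic interaction energy of -6.5 kcal/mol between the two distorted partners at the transition state at B3LYP-D3(BJ)/def2-SVP in the gas phase.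

How high, then, is the barrier? In the calculation, the climb comes out as a barrier of 1.6 kcal/mol in electronic energy above the complex of the two partners at ωB97M-V/def2-TZVP//B3LYP-D3(BJ)/def2-SVP in the gas phase. Where does the step end? The step closes with a -78.0 kcal/mol reaction energy in electronic energy between the minima at the two ends of the path at ωB97M-V/def2-TZVP//B3LYP-D3(BJ)/def2-SVP in the gas phase.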